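`Clc1cccc(-c2cccc[c:4]2[N+:7]#[C-:5])c1`

The bonds to ask about are C4-C5 and C4-N7, in this reaction: `Clc1cccc(-c2cccc[c:4]2[N+:7]#[C-:5])c1>>Clc1cccc(-c2cccc[c:4]2[C:5]#[N:7])c1`. C4-C5 forms and C4-N7 breaks. On the left, C4 holds N7, which carries a formal plus charge, and N7 is triple-bonded to C5, which carries a formal minus charge. On the right, C4 holds C5 and both formal charges are gone. C5 and N7 stay triple-bonded on both sides, and the ring carbon next to C4 carries the chlorophenyl ring throughout.

As drawn, from left to right, this step is a rearrangement of an isocyanide to a nitrile.

What has to be known about this step? How high is its barrier, what separates the two sides in energy, and how far do those numbers differ from one level to another? Before any number can be trusted, its origin has to be clear. The saddle point and the minima on both sides were optimised at B3LYP-D3(BJ)/def2-SVP, and every other level here is a single point on those geometries.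

Energies are given in electronic energy at B3LYP-D3(BJ)/def2-SVP in the gas phase, unless something else is named, and a barrier is counted from the reactant at its lowest located minimum.

So how high is the barrier? The calculation finds a barrier in electronic energy above the reactant at its lowest located minimum at B3LYP-D3(BJ)/def2-SVP in the gas phase that comes to 42.2 kcal/mol. For the step as a whole, it finds a -19.4 kcal/mol reaction energy in electronic energy between the separate, relaxed molecules of the two sides at B3LYP-D3(BJ)/def2-SVP in the gas phase.

What remains once the dispersion term is taken away? On those geometries the calculation yields a barrier in electronic energy above the reactant at its lowest located minimum at B3LYP/def2-SVP//B3LYP-D3(BJ)/def2-SVP in the gas phase that comes to 41.8 kcal/mol. Beside that barrier stands a -19.7 kcal/mol reaction energy in electronic energy between the separate, relaxed molecules of the two sides at B3LYP/def2-SVP//B3LYP-D3(BJ)/def2-SVP in the gas phase. At B3LYP-D3(BJ)/def2-SVP, in electronic energy, the D3(BJ) dispersion term moves the barrier, counted from the reactant at its lowest located minimum, by 0.4 kcal/mol, which counts as about the same.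

A sceptic keeps the basis set next and changes the rest: what then? On the same geometries there is a barrier in electronic energy above the reactant at its lowest located minimum at ωB97X-D/def2-SVP//B3LYP-D3(BJ)/def2-SVP in the gas phase that comes to 42.1 kcal/mol. For the whole step there stands a -19.0 kcal/mol reaction energy in electronic energy between the separate, relaxed molecules of the two sides at ωB97X-D/def2-SVP//B3LYP-D3(BJ)/def2-SVP in the gas phase. Going from B3LYP-D3(BJ)/def2-SVP to ωB97X-D/def2-SVP//B3LYP-D3(BJ)/def2-SVP, in electronic energy in the gas phase, moves the barrier, counted from the reactant at its lowest located minimum, by 0.1 kcal/mol, which counts as about the same.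

Now the basis set itself is the question. Here the calculation arrives at a barrier in electronic energy above the reactant at its lowest located minimum at B3LYP-D3(BJ)/def2-TZVP//B3LYP-D3(BJ)/def2-SVP in the gas phase that comes to 39.7 kcal/mol. Alongside it stands a -21.1 kcal/mol reaction energy in electronic energy between the separate, relaxed molecules of the two sides at B3LYP-D3(BJ)/def2-TZVP//B3LYP-D3(BJ)/def2-SVP in the gas phase. Going from B3LYP-D3(BJ)/def2-SVP to B3LYP-D3(BJ)/def2-TZVP//B3LYP-D3(BJ)/def2-SVP, in electronic energy in the gas phase, lowers the barrier, counted from the reactant at its lowest located minimum, by 2.6 kcal/mol.

Two levels are still unasked. What does the first of them say? Its answer, on those geometries, is a barrier in electronic energy above the reactant at its lowest located minimum at M06-2X/def2-TZVP//B3LYP-D3(BJ)/def2-SVP in the gas phase that comes to 38.2 kcal/mol. For the whole step there is a -19.5 kcal/mol reaction energy in electronic energy between the separate, relaxed molecules of the two sides at M06-2X/def2-TZVP//B3LYP-D3(BJ)/def2-SVP in the gas phase. Going from B3LYP-D3(BJ)/def2-SVP to M06-2X/def2-TZVP//B3LYP-D3(BJ)/def2-SVP, in electronic energy in the gas phase, lowers the barrier, counted from the reactant at its lowest located minimum, by 4.0 kcal/mol.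

And the last level? On the same geometries it delivers a barrier in electronic energy above the reactant at its lowest located minimum at PBE0-D3(BJ)/def2-TZVP//B3LYP-D3(BJ)/def2-SVP in the gas phase that comes to 38.1 kcal/mol. With it comes a -21.5 kcal/mol reaction energy in electronic energy between the separate, relaxed molecules of the two sides at PBE0-D3(BJ)/def2-TZVP//B3LYP-D3(BJ)/def2-SVP in the gas phase. Going from B3LYP-D3(BJ)/def2-SVP to PBE0-D3(BJ)/def2-TZVP//B3LYP-D3(BJ)/def2-SVP, in electronic energy in the gas phase, lowers the barrier, counted from the reactant at its lowest located minimum, by 4.1 kcal/mol.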